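`COC(=O)[C:1](S(C)(=O)=O)=[N+:8]=[N-:7].C[C:9]#[CH:5]`

I start with what is drawn. C1 carries an ester group and a methylsulfonyl group. C1 is bonded to N8, and N8 is bonded to N7. On the alkyne, C9 bears a methyl group and C5 bears a hydrogen. Here is the step as drawn: `COC(=O)[C:1](S(C)(=O)=O)=[N+:8]=[N-:7].C[C:9]#[CH:5]>>COC(=O)[C@@:1]1(S(C)(=O)=O)[N:8]=[N:7][CH:5]=[C:9]1C`. The step drawn here, read from left to right, is a 1,3-dipolar cycloaddition of a diazo compound to an alkyne.

I read the changes off the drawing. C1-C9 forms. N7-C5 forms. C1-N8 drops to a single bond. C5-C9 drops from a triple to a double bond. The product ring has five atoms: C1, N8, N7, C5 and C9.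

Now the expectations from the structures. The forecaster reasoned that the two groups on C1 would leave the dipole electron-poor. It reasoned that the alkyne would be only a modest donor. The forecaster expected the methyl group on C9 to press on the two groups at C1. It argued that joining the nucleophilic alkyne end to nitrogen would also cost energy. Both effects should lift the barrier somewhat above that of a plainer diazo compound. For the overall change, the forecaster expected two new sigma bonds to pay well for the pi bonds lost. It reasoned that the heavily substituted C1 would hand some of that gain back.

I need an energy now, so I fix the ground first. The setting, unless another is named: electronic energy, ωB97M-V/def2-TZVP//B3LYP-D3(BJ)/def2-SVP, the gas phase, with a barrier measured from the separated molecules.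

For the saddle point, the calculation gives a 21.8 kcal/mol barrier at ωB97M-V/def2-TZVP//B3LYP-D3(BJ)/def2-SVP in the gas phase, in electronic energy, above the separated molecules. The blind forecast of 21.0 kcal/mol for the barrier in electronic energy above the separated molecules at ωB97M-V/def2-TZVP//B3LYP-D3(BJ)/def2-SVP in the gas phase was 0.8 kcal/mol too low, which counts as a hit.

I keep the saddle point and change the kind of energy, one step at a time. Zero-point energy comes first, and I get a 22.7 kcal/mol barrier at ωB97M-V/def2-TZVP//B3LYP-D3(BJ)/def2-SVP in the gas phase, in electronic energy with zero-point energy, above the separated molecules. The barrier, counted from the separated molecules, moves by 0.9 kcal/mol when electronic energy with zero-point energy takes the place of electronic energy at B3LYP-D3(BJ)/def2-SVP in the gas phase: the two values count as about the same.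

The enthalpy of activation is the heat content of the saddle point minus that of the separated molecules, with vibrational and thermal motion counted in.

Here that means a 22.1 kcal/mol barrier at ωB97M-V/def2-TZVP//B3LYP-D3(BJ)/def2-SVP in the gas phase, in enthalpy, above the separated molecules. The barrier, counted from the separated molecules, moves by 0.3 kcal/mol when enthalpy takes the place of electronic energy at B3LYP-D3(BJ)/def2-SVP in the gas phase: the two values count as about the same.

The harmonic treatment yields a 34.1 kcal/mol barrier at ωB97M-V/def2-TZVP//B3LYP-D3(BJ)/def2-SVP in the gas phase, in free energy (harmonic, 1 atm), above the separated molecules. The barrier, counted from the separated molecules, rises by 12.3 kcal/mol when free energy (harmonic, 1 atm) takes the place of electronic energy at B3LYP-D3(BJ)/def2-SVP in the gas phase. Now I treat the low modes differently, and I find a 34.7 kcal/mol barrier at ωB97M-V/def2-TZVP//B3LYP-D3(BJ)/def2-SVP in the gas phase, in free energy (low modes after Grimme, 1 atm), above the separated molecules.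

One switch remains, the standard state. The two treatments then stand at a 32.2 kcal/mol barrier at ωB97M-V/def2-TZVP//B3LYP-D3(BJ)/def2-SVP in the gas phase, in free energy (harmonic, 1 M), above the separated molecules and a 32.8 kcal/mol barrier at ωB97M-V/def2-TZVP//B3LYP-D3(BJ)/def2-SVP in the gas phase, in free energy (low modes after Grimme, 1 M), above the separated molecules.

Now I leave the geometries alone and change the level. With the saddle point and the minima on both sides kept as optimised at B3LYP-D3(BJ)/def2-SVP, the barrier in electronic energy above the separated molecules in the gas phase comes to 15.0 kcal/mol at B3LYP-D3(BJ)/def2-SVP, 22.7 kcal/mol at B3LYP/6-31G(d), 19.6 kcal/mol at B3LYP-D3(BJ)/def2-TZVP, 20.7 kcal/mol at M06-2X/6-311+G(d,p) and 21.8 kcal/mol at ωB97M-V/def2-TZVP.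

I take the shifts in turn. From B3LYP-D3(BJ)/def2-SVP to B3LYP/6-31G(d)//B3LYP-D3(BJ)/def2-SVP the barrier, counted from the separated molecules, rises by 7.7 kcal/mol; both barriers are in electronic energy in the gas phase. Next, from B3LYP-D3(BJ)/def2-SVP to B3LYP-D3(BJ)/def2-TZVP//B3LYP-D3(BJ)/def2-SVP the barrier, counted from the separated molecules, rises by 4.6 kcal/mol; both barriers are in electronic energy in the gas phase. Then, from B3LYP-D3(BJ)/def2-SVP to M06-2X/6-311+G(d,p)//B3LYP-D3(BJ)/def2-SVP the barrier, counted from the separated molecules, rises by 5.7 kcal/mol; both barriers are in electronic energy in the gas phase.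

The ring is closed, so I go to the end of the path. The step has a -41.6 kcal/mol reaction energy at ωB97M-V/def2-TZVP//B3LYP-D3(BJ)/def2-SVP in the gas phase, in electronic energy, between the minima at the two ends of the path. I also note a -42.5 kcal/mol reaction energy at B3LYP-D3(BJ)/def2-SVP in the gas phase, in electronic energy, between the minima at the two ends of the path. The relaxed molecules show a -48.0 kcal/mol reaction energy at ωB97M-V/def2-TZVP//B3LYP-D3(BJ)/def2-SVP in the gas phase, in electronic energy, between the separate, relaxed molecules of the two sides. The blind forecast of -36.0 kcal/mol for the reaction energy in electronic energy between the separate, relaxed molecules of the two sides at ωB97M-V/def2-TZVP//B3LYP-D3(BJ)/def2-SVP in the gas phase was 12.0 kcal/mol too high.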